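How high is the barrier for turning this amide? Start with the drawing: `Nc1nc(NCCCC)c2[CH2:2][N:4]([CH2:5]Cc2n1)[C:7](=[O:1])[CH:3]1[CH2:6]CC1`. The carbonyl carbon C7 carries O1 and the cyclobutane carbon C3, and it is bonded to N4, which sits in a six-membered ring fused to an aromatic ring bearing amino and butylamino groups. The step is a turn around the bond from carbon to nitrogen of a tertiary amide. N4 also holds the methylene groups C2 and C5, and C2 is the one bonded to the aromatic ring. Both energies and geometries were obtained with OrbMol v2 (a neural network potential). A forecaster studied the drawing and the motion alone.

The forecaster reasoned that the lone pair on N4 fed into the carbonyl, giving C7-N4 partial double-bond character, and that turning the amide plane away broke this donation and set the barrier. With nothing around the molecule to stabilise the polar planar form, the value was placed at the low end for tertiary amides. C2 was attached to the electron-poor aromatic ring, which took a little from the donor power of N4, but the amino groups on that ring and the saturated carbon in the path kept the effect small. The forecaster judged the two rotamers about equal in energy, parted only by the butylamino group near C2. The branched carbon C3 was thought to crowd whichever ring methylene lay on its side, raising the starting minimum and trimming the barrier a little. At the transition state N4 was pictured as pyramidal, its lone pair in the carbonyl plane and pointing away from O1, with the ring allowing this easily. The axis was pictured stretching to almost a single bond while C7-O1 shortened slightly.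

Now the calculation. Numbers mean gas-phase electronic energy, counted from the first minimum. The path climbs over a 16.0 kcal/mol barrier. The path began from one starting conformer. The guess for the barrier, 15.5 kcal/mol, was 0.5 kcal/mol too low. The end lies at 0.9 kcal/mol against the start, which counts as level. C2 and C5 trade places: C2 is on the side of O1 at the outset, C5 at the finish. The torsion O1-C7-N4-C2 is about 0° at the outset, 64° at the top and about 175° at the finish. The torsion angle O1-C7-N4-C5 is about -170° at the outset, -59° at the top and about 5° at the finish. At the top both groups on N4 lean toward O1, one on each face of the carbonyl plane. At the top C7-N4 reads 1.45 Å; it is 1.36 Å at the outset and 1.37 Å at the finish. The forecast of 1.45 Å for the axis at the transition state met the computed value. C7-O1 passes from 1.22 Å at the outset to 1.20 Å at the top and to 1.22 Å at the finish. At the outset the angle sum at N4 is 359°, at the top about 330°, at the finish 360°. Only one of the two ways over the top was calculated. A turn about C7-C3 comes with the motion: the torsion N4-C7-C3-C6 goes from about -85° at the outset to 176° at the top and to about 175° at the finish. C7-C3 passes from 1.51 Å at the outset to 1.50 Å at the top and to 1.51 Å at the finish. The potential was built to copy ωB97M-V with def2-TZVPD.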